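Note to self: start at the reactant end of the path, where every bond still stands as drawn. The reaction, with its labels: `CC(=O)O[C:8]1=[CH:6][CH2:2][N:7]=[N:1][C@@H:5]1C>>CC(=O)O/[C:8]([CH:6]=[CH2:2])=[CH:5]\C.[N:7]#[N:1]`. The step drawn here, read from left to right, is a retro-Diels-Alder loss of dinitrogen from a 3,6-dihydropyridazine to a diene.

The reactant is `CC(=O)O[C:8]1=[CH:6][CH2:2][N:7]=[N:1][C@@H:5]1C`. Walk round its ring: C8, C6, C2, N7, N1, C5, and back to C8. That makes six ring atoms, four carbons and two nitrogens, with the nitrogens next to each other and joined by the double bond N1-N7. The one carbon-carbon double bond in the ring is C6-C8. C2 is a methylene carbon between C6 and N7. C5 sits between N1 and C8, carries one hydrogen and a methyl group, and is a stereocentre as drawn. C6 carries one hydrogen. C8 carries no hydrogen; it holds the acetoxy group through the oxygen.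

The products are the diene `[CH2:2]=[CH:6]/[C:8](=[CH:5]/C)OC(C)=O` and dinitrogen, `[N:7]#[N:1]`. To get from one side to the other, two bonds break: C2-N7 and C5-N1, the two carbon-nitrogen bonds of the ring. Losing both opens the ring and frees N1 and N7 as one small molecule, and N1-N7 rises to a triple bond. On the carbon side, C2-C6 rises to a double bond, C8-C5 rises to a double bond, and C6-C8 drops to a single bond. The four carbons stay joined as the chain C2, C6, C8, C5, and that chain is the diene. No bond forms between atoms that were apart in the reactant; everything beyond the two breaking bonds is a change of order.

Now what sits at the reacting atoms. The two breaking bonds are different as drawn. C2-N7 ends on a carbon with two hydrogens and no other group, and its neighbour C6 holds a hydrogen. C5-N1 ends on a carbon with the methyl group, and its neighbour C8 holds the acetoxy group. In the diene, C2 is a bare methylene end, C5 is a doubly bonded carbon with one hydrogen and the methyl group, so the stereocentre is gone, and the acetoxy group stays on C8, an inner carbon of the diene.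

How far a bond has come means the share that it has made of its change in Wiberg bond order between the path's two ends; energies are electronic, at B3LYP-D3(BJ)/def2-SVP, in the gas phase, counted from the minimum at the reactant end of the path. The step has a barrier of 8.4 kcal/mol and a reaction energy of -31.5 kcal/mol. At the saddle point C2-N7 measures 1.78 Å (bond order 0.62) and C5-N1 measures 1.87 Å (bond order 0.56). 37%: so far, on the mean, the two breaking bonds have come at the saddle point; over 274 steps of the class, computed alike, the median is 38%, and the middle eight tenths run from 35% to 41%: this step lies inside that span. These steps split at their median reaction energy, -31.5 kcal/mol: the more downhill half has its saddle points at a median of 38%, the other half at 39%: in this class the two halves do not part clearly; this step is of the more downhill half. Its class beside two others computed alike, in the order of their median reaction energies; each gives that median and the median of how far the bonds have come at the saddle points: this step's class, 274 steps: -31.5 kcal/mol, 38%; a hetero-Diels-Alder reaction of a diene with a heterodienophile, 614 steps: -15.4 kcal/mol, 43%; a cheletropic loss of carbon monoxide from a cyclic ketone to a diene, 333 steps: +28.4 kcal/mol, 58%.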